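Seeing `[cH:10]1[cH:3][n:9][n:2][cH:5][n:4]1.C/[CH:6]=[CH:7]/Sc1ccccc1>>C[C@@H:6]1[C@H:5]2[N:2]=[N:9][C@H:3]([CH:10]=[N:4]2)[C@H:7]1Sc1ccccc1`, the forecaster thought that the ring nitrogens would pull density out of the ring carbons and that the arylthio group would push density into the alkene. As drawn, from left to right, this step is a Diels-Alder reaction of an azine with an alkene. Partner A is `[cH:10]1[cH:3][n:9][n:2][cH:5][n:4]1`, which bears N2, C3, N4, C5, N9 and C10, and partner B is `C/[CH:6]=[CH:7]/Sc1ccccc1`, which bears C6 and C7.

The drawn structures fix the atoms at issue. C5 stands between N2 and N4, and C3 stands between N9 and C10. C6 carries the methyl group, and C7 carries the phenylthio group. Two bonds form, C3-C7 and C5-C6. In the drawn product C7-C6 drops to a single bond, and N9-N2 and C10-N4 are double bonds.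

The forecaster reasoned that the sulfur lone pair should concentrate donor character on the carbon remote from sulfur, which would make C6 the nucleophilic end. It reasoned that C5 should be the most electrophilic ring carbon because two nitrogens flank it. The forecaster concluded that C5 and C6 would be the natural match. It expected C5-C6 to be the tighter of the two bonds at the transition state and expected C3-C7 to stay noticeably longer. The forecaster judged that one tighter bond and one looser bond would still make a central transition state. The forecaster thought that the cost of disturbing the ring would weigh on the barrier and that a sulfur donor would be weaker than an oxygen donor. It expected the complex as reference to add to the barrier as well.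

Turning to the calculation, what follows is electronic energy at ωB97X-D/def2-TZVP on geometries from B3LYP-D3(BJ)/def2-SVP in the gas phase wherever nothing else is named, with each barrier counted from the complex of the two partners. How far apart do the reacting carbons stand at the saddle point? The optimised structure has a C5-C6 distance of 2.04 Å at the transition state, and the forecast of 2.05 Å for C5-C6 was 0.01 Å too long, which counts as a hit. Across the other new bond the saddle point has a C3-C7 distance of 2.23 Å; the forecast of 2.50 Å for C3-C7 was 0.27 Å too long. The path carries the two bonds on to a C5-C6 distance of 1.56 Å at the product end of the path and a C3-C7 distance of 1.57 Å. The path has a single stage.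

How far has the bonding itself come at that point? By bond order is meant the Wiberg bond order in the IAO basis, by charge the IAO charge, at B3LYP-D3(BJ)/def2-SVP. The new bonds show a C5-C6 bond order of 0.46 at the transition state and a C3-C7 bond order of 0.35. Within the ring the saddle point has an N9-N2 bond order of 1.64, a C10-N4 bond order of 1.62 and a C3-N9 bond order of 1.24. The alkene link of partner B stands at a C7-C6 bond order of 1.39. In terms of progress, C5-C6 has made 49% of its change in bond order, and C3-C7 has made 38% of its change in bond order. On average the two forming bonds stand at 43% of their change in bond order, with a synchronicity of 0.87 at the transition state. The blind forecast that the transition state would be central holds: this is a central transition state.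

Charge moves between the molecules as well: partner A has taken up 0.16 e of charge at the transition state, and partner B has given up 0.16 e of charge at the transition state.

What does it cost to bring the two molecules into this geometry? The electronic distortion energy of partner B at B3LYP-D3(BJ)/def2-SVP in the gas phase, 16.8 kcal/mol, is smaller than that of partner A, 25.7 kcal/mol. Once they are so shaped, the calculation assigns them an electronic interaction energy of -25.8 kcal/mol between the two distorted partners at the transition state at B3LYP-D3(BJ)/def2-SVP in the gas phase.

From end to end, the step comes to a -7.6 kcal/mol reaction energy in electronic energy between the minima at the two ends of the path at ωB97X-D/def2-TZVP//B3LYP-D3(BJ)/def2-SVP in the gas phase.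

There remains the height of the pass itself. Across the functionals tried, with the saddle point and the minima on both sides kept as optimised at B3LYP-D3(BJ)/def2-SVP, the barrier in electronic energy above the complex of the two partners in the gas phase comes to 25.4 kcal/mol at B3LYP-D3(BJ)/def2-SVP, 24.4 kcal/mol at B3LYP-D3(BJ)/6-31G(d), 23.9 kcal/mol at M06-2X/6-31G(d), 22.9 kcal/mol at PBE0-D3(BJ)/def2-TZVP and 30.2 kcal/mol at ωB97X-D/def2-TZVP. The blind forecast of 22.0 kcal/mol for the barrier in electronic energy above the complex of the two partners at ωB97X-D/def2-TZVP//B3LYP-D3(BJ)/def2-SVP in the gas phase was 8.2 kcal/mol too low.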